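Let us read the groups off the drawing. In `F/[CH:2]=[CH:4]/[CH:9]=[CH2:7]` a fluorine sits on C2, at one end of the four-carbon chain, and C7 at the other end is a plain methylene. In `N#Cc1cccc([CH:5]=[O:1])c1` C5 carries the aryl ring, which bears a cyano group, and O1 is the carbonyl oxygen. We write the whole step as `F/[CH:2]=[CH:4]/[CH:9]=[CH2:7].N#Cc1cccc([CH:5]=[O:1])c1>>N#Cc1cccc([C@H:5]2[CH2:7][CH:9]=[CH:4][C@H:2](F)[O:1]2)c1`.

The step drawn here, read from left to right, is a hetero-Diels-Alder reaction of a diene with a heterodienophile.

The new bonds are C7-C5 and C2-O1. C5-O1 drops to a single bond, C7-C9 and C4-C2 drop to single bonds, and C9-C4 rises to a double bond. The product is a six-membered ring that holds O1, with the fluorine still on C2.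

What should this cost? The forecaster reasoned that fluorine on C2 would push electron density toward C7, and that C7 would reach for C5. The forecaster expected the cyano group to make C5 more electrophilic than in a plain aromatic aldehyde. Even so, an uncatalyzed aldehyde was expected to be a poor partner, with a strong, polarized carbonyl pi bond. The forecaster argued that the diene would have to adopt a planar cisoid form, and that C5 would lose its conjugation with the ring. The forecaster concluded that these costs would decide the barrier.

For the reaction energy, the forecaster reasoned that trading pi bonds for sigma bonds should pay. The forecaster thought that the carbonyl partner and the lost conjugation would reduce that gain. Fluorine and the ring oxygen on one carbon were expected to give some of it back. The forecaster concluded that the reaction would run downhill.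

Now we turn to the calculation. The level is ωB97M-V/def2-TZVP//B3LYP-D3(BJ)/def2-SVP in the gas phase, the energies are given in electronic energy and a barrier is counted from the separated molecules, unless something else is named. The transition state computed for this step is the exo one; the endo one lies lower in energy. The calculation gives a 22.6 kcal/mol barrier above the separated molecules, in electronic energy at ωB97M-V/def2-TZVP//B3LYP-D3(BJ)/def2-SVP in the gas phase. The blind forecast of 29.0 kcal/mol for the barrier in electronic energy above the separated molecules at ωB97M-V/def2-TZVP//B3LYP-D3(BJ)/def2-SVP in the gas phase lies 6.4 kcal/mol over the calculated value.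

Zero-point energy is the vibrational energy that a molecule keeps even at absolute zero. With that term on the board we write a 24.5 kcal/mol barrier above the separated molecules, in electronic energy with zero-point energy at ωB97M-V/def2-TZVP//B3LYP-D3(BJ)/def2-SVP in the gas phase. Enthalpy gives us a 23.6 kcal/mol barrier above the separated molecules, in enthalpy at ωB97M-V/def2-TZVP//B3LYP-D3(BJ)/def2-SVP in the gas phase. Free energy then gives a 37.5 kcal/mol barrier above the separated molecules, in free energy (harmonic, 1 atm) at ωB97M-V/def2-TZVP//B3LYP-D3(BJ)/def2-SVP in the gas phase. Treating the low modes after Grimme, we reach a 38.6 kcal/mol barrier above the separated molecules, in free energy (low modes after Grimme, 1 atm) at ωB97M-V/def2-TZVP//B3LYP-D3(BJ)/def2-SVP in the gas phase. Changing the standard state, we arrive at a 35.6 kcal/mol barrier above the separated molecules, in free energy (harmonic, 1 M) at ωB97M-V/def2-TZVP//B3LYP-D3(BJ)/def2-SVP in the gas phase. The same change with the Grimme low modes gives a 36.7 kcal/mol barrier above the separated molecules, in free energy (low modes after Grimme, 1 M) at ωB97M-V/def2-TZVP//B3LYP-D3(BJ)/def2-SVP in the gas phase.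

The step ends with a reaction energy that comes to -32.4 kcal/mol between the minima at the two ends of the path, in electronic energy at ωB97M-V/def2-TZVP//B3LYP-D3(BJ)/def2-SVP in the gas phase. We also note a reaction energy that comes to -28.0 kcal/mol between the minima at the two ends of the path, in electronic energy at B3LYP-D3(BJ)/def2-SVP in the gas phase. We also have a reaction energy that comes to -34.2 kcal/mol between the separate, relaxed molecules of the two sides, in electronic energy at ωB97M-V/def2-TZVP//B3LYP-D3(BJ)/def2-SVP in the gas phase. The blind forecast of -17.0 kcal/mol for the reaction energy in electronic energy between the separate, relaxed molecules of the two sides at ωB97M-V/def2-TZVP//B3LYP-D3(BJ)/def2-SVP in the gas phase lies 17.2 kcal/mol over the calculated value.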